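How high is the barrier, and what kind of transition state does the calculation find, for the exchange `C#[C:9][CH3:7].C[N:8](O)[C:5](N)=O>>C#[C:9][N:8](C)O.N[C:5](=O)[CH3:7]`, in which propyne and a hydroxyurea swap partners? The energies are electronic energies at B3LYP-D3/TZVP in the gas phase, each side as the set optimised it, each molecule on its own: the energies and the saddle point come from the RGD1 data set, which assigned the saddle point to this reaction with a trained classifier and reports no path followed from it at a DFT level. Ours are the bond orders (Wiberg, IAO basis) and the IAO charges, at B3LYP-D3(BJ)/def2-SVP on the set's geometries. Give the barrier and say what kind of transition state this is.

Solution. Read the structures. In the reactants the methyl carbon C7 is bonded to the alkyne carbon C9, and the nitrogen N8, which bears a methyl and a hydroxyl group, is bonded to the carbonyl carbon C5. In the products N8 is bonded to C9 and C7 is bonded to C5. So C7-C9 breaks and N8-C5 breaks, while C5-C7 forms and N8-C9 forms. The four reacting atoms make a ring of four atoms at the saddle point.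

How far has each bond come there? For the two new bonds, C5-C7 stands at 33% of its change in bond order at the transition state, and N8-C9 stands at 85% of its change in bond order. For the two old ones, C7-C9 stands at 65% of its change in bond order, and N8-C5 stands at 40% of its change in bond order. What do these shares say for the four bonds as a group? In the computed bond orders, on average the four forming and breaking bonds stand at 56% of their change in bond order. Where does that place the saddle point between the two sides? By the calculation, this is a central transition state.

How high is the climb? The calculation gives a barrier above the separate reactants that comes to 95.2 kcal/mol. How do the two sides compare in energy? The computed balance is a reaction energy that comes to 15.8 kcal/mol. For the back reaction there is a reverse barrier above the separate products that comes to 79.4 kcal/mol.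

In short: a barrier of 95.2 kcal/mol above the separate reactants at B3LYP-D3/TZVP; a central transition state.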